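The forecaster could see the two structures, the bonds that change, the level, the medium and what was asked; it could see no number of the calculation. The reaction as drawn is `O=C1CC[N+:6](=[CH2:3])[N-:1]1.CO/[CH:4]=[CH:9]/C>>CO[C@@H:4]1[CH2:3][N:6]2CCC(=O)[N:1]2[C@H:9]1C`. As drawn, from left to right, this step is a 1,3-dipolar cycloaddition of an azomethine imine to an alkene. Partner A is `[CH2:3]=[N+:6]1CCC(=O)[N-:1]1`, which bears N1, C3 and N6, and partner B is `C/[CH:9]=[CH:4]/OC`, which bears C4 and C9. In partner A the methylene carbon C3 is double-bonded to N6, which carries the formal positive charge. N1 carries the formal negative charge and is bonded to N6 and to the carbonyl carbon of the ring. In partner B the double bond joins C4, which bears the methoxy group, to C9, which bears the methyl group. C3-C4 and N1-C9 form, while C3-N6 and C4-C9 each drop to a single bond.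

The forecaster reasoned that the methoxy group could stabilize a developing cation at C4. The forecaster thought that C3 would be the most electron-poor atom of the dipole. N1 was thought to be only weakly electrophilic, and the methyl group at C9 should add some electron density. The C3-C4 contact was therefore expected to be shorter than the N1-C9 contact, with both new bonds clearly partial. The forecaster reasoned that the ring atoms would largely stay planar, so the transition state should sit near the middle of the coordinate. The forecaster argued that delocalization into the carbonyl group would stabilize the dipole. Partner B, in fact an electron-rich enol ether, was mistakenly thought to be a neutral, unactivated alkene, so on that view no strong push-pull pairing should lower the barrier dramatically. The forecaster expected the loss of translational and rotational freedom to count toward the free-energy barrier.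

The calculation locates a saddle point with a single imaginary frequency of 476i cm-1, and the path runs in one stage. The transition state of this path is endo. Endo and exo go by the alkene's methyl group here, and not by its ether group. At the carbon end of the dipole, the optimised structure has a C3-C4 distance of 2.07 Å at the transition state. The forecast of 2.20 Å for C3-C4 proved 0.13 Å too long, which counts as a hit. The nitrogen end of the dipole comes with an N1-C9 distance of 2.23 Å; the forecast of 2.35 Å for N1-C9 proved 0.12 Å too long, which counts as a hit. The finished ring has a C3-C4 distance of 1.54 Å at the product end of the path and an N1-C9 distance of 1.45 Å.

How far have the bonds come at the saddle point? By bond order is meant the Wiberg bond order in the IAO basis, by charge the IAO charge, at B3LYP-D3(BJ)/def2-SVP. The structure carries C3-C4 with a bond order of 0.47 at the transition state and N1-C9 with a bond order of 0.33. For the two drawn double bonds it shows C3-N6 with a bond order of 1.30 and C4-C9 with a bond order of 1.39. C3-C4 has covered 48% of the way to its product bond order, and N1-C9 has covered 34% of the way to its product bond order. The two forming bonds have made 41% of their change in bond order on average, with a synchronicity of 0.83 at the transition state. Of the stretching of the two forming bonds in the imaginary mode, C3-C4 makes up 71%. As for the place of the saddle point along the path, the blind forecast that the transition state would be central holds: the transition state is central.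

Between the partners, partner B has given up 0.08 e of charge at the transition state, and partner A has taken up 0.08 e of charge at the transition state. The frontier orbitals include the HOMO of partner B at -6.0 eV at B3LYP-D3(BJ)/def2-SVP and the LUMO of partner A at -1.7 eV at B3LYP-D3(BJ)/def2-SVP. The gap from the HOMO of partner A to the LUMO of partner B at B3LYP-D3(BJ)/def2-SVP, 7.3 eV, is larger than the gap from the HOMO of partner B to the LUMO of partner A at B3LYP-D3(BJ)/def2-SVP, 4.3 eV.

Turning to the energies, the setting, unless another is named: free energy (harmonic, 1 atm), PBE0-D3(BJ)/def2-TZVP//B3LYP-D3(BJ)/def2-SVP, the gas phase, with a barrier measured from the separated molecules. Reaching the saddle point takes 18.2 kcal/mol of electronic energy to distort partner A into its transition-state shape at B3LYP-D3(BJ)/def2-SVP in the gas phase. The second cost is 14.2 kcal/mol of electronic energy to distort partner B into its transition-state shape at B3LYP-D3(BJ)/def2-SVP in the gas phase. Against these costs stands an electronic interaction energy of -21.1 kcal/mol between the two distorted partners at the transition state at B3LYP-D3(BJ)/def2-SVP in the gas phase. The electronic profile shows a barrier that comes to 11.4 kcal/mol in electronic energy above the separated molecules at B3LYP-D3(BJ)/def2-SVP in the gas phase. The step as a whole has a reaction energy that comes to -23.5 kcal/mol in free energy (harmonic, 1 atm) between the separate, relaxed molecules of the two sides at PBE0-D3(BJ)/def2-TZVP//B3LYP-D3(BJ)/def2-SVP in the gas phase. The climb to the saddle point appears as a barrier that comes to 29.0 kcal/mol in free energy (harmonic, 1 atm) above the separated molecules at PBE0-D3(BJ)/def2-TZVP//B3LYP-D3(BJ)/def2-SVP in the gas phase. The blind forecast of 23.0 kcal/mol for the barrier in free energy (harmonic, 1 atm) above the separated molecules at PBE0-D3(BJ)/def2-TZVP//B3LYP-D3(BJ)/def2-SVP in the gas phase proved 6.0 kcal/mol too low.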